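`C[C:4](C)([CH2:7]C1CCC1)[N+:8](=[O:2])[O-:5]`

Which bonds does this step make and lose, and between which named atoms? Two methyl groups and a nitro group, joined through N8, sit on C4, and next to C4 stands C7, a methylene carbon that bears H7, one further hydrogen and a cyclobutyl group: `C[C:4](C)([CH2:7]C1CCC1)[N+:8](=[O:2])[O-:5]>>C[C:4](C)=[CH:7]C1CCC1.[N:8](=[O:2])[OH:5]`. The step drawn here, read from left to right, is a five-centre loss of nitrous acid from a nitroalkane. On the left stands a single molecule, `C[C:4](C)([CH2:7]C1CCC1)[N+:8](=[O:2])[O-:5]`, in which C4 has three carbon neighbours and N8 as its fourth. In its nitro group, N8 carries a formal positive charge, O5 carries a formal negative charge, and O2 is drawn with a double bond to N8. On the right stand two molecules. One is the alkene `C[C:4](C)=[CH:7]C1CCC1`, with both methyl groups on C4 and the cyclobutyl group on C7. The other is nitrous acid `[O:2]=[N:8][OH:5]`, in which N8 and O5 carry no formal charge. H7 passes from C7 to O5: H7-O5 forms and H7-C7 breaks. C4-N8 breaks as well, and this parts the nitrogen from the carbon framework. C7-C4 rises to a double bond. Both levels are run on one set of geometries, from B3LYP-D3(BJ)/def2-SVP; each reaction energy is taken between the separate, relaxed molecules of the two sides; the energies are electronic, in the gas phase. This step's reaction energy is 20.6 kcal/mol at B3LYP/def2-SVP and 27.4 kcal/mol at B3LYP-D3(BJ)/def2-SVP; the shift is +6.8 kcal/mol. Among the 94 steps counted for this class, the median shift is +5.4 kcal/mol and eight of ten fall between +4.0 kcal/mol and +7.0 kcal/mol; this step is not among those counted; it lies inside that span. Given a further step of the class, add 5.4 kcal/mol to the value at B3LYP/def2-SVP, and the result estimates that step's reaction energy at B3LYP-D3(BJ)/def2-SVP, with a margin of 1.6 kcal/mol (how far that span reaches from its median); such a margin covers the move from one level to the other and says nothing of the error left at the second. For this step the rule yields 20.6 kcal/mol plus 5.4 kcal/mol, that is 26.0 kcal/mol, where B3LYP-D3(BJ)/def2-SVP gives 27.4 kcal/mol, a gap of 1.4 kcal/mol, inside the margin; without the median shift the two values lie 6.8 kcal/mol apart.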